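Which number do I quote as the barrier of this step, when one saddle point can carry so many?

Two bonds have to form in `C=C[N:1]=[N+:5]=[N-:9].Clc1ccc([C:4]#[CH:8])cc1>>C=C[n:1]1[n:5][n:9][c:4](-c2ccc(Cl)cc2)[cH:8]1`: N1-C8 and N9-C4. Every connection already present in the two molecules stays in place, and the drawing marks none of them as broken. N1 carries the vinyl group and N9 is the terminal nitrogen of the azide; C4 carries the chlorophenyl ring and C8 its hydrogen. The step drawn here, read from left to right, is a 1,3-dipolar cycloaddition of an azide to an alkyne.

Let us keep the saddle point fixed and ask three plain questions. How high does it stand in one chosen convention? What happens to that height when the kind of energy changes? What happens when the level of theory changes on the same geometries?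

Take a convention before any number: what follows is electronic energy at ωB97M-V/def2-TZVP on geometries from B3LYP-D3(BJ)/def2-SVP in the gas phase, with each barrier counted from the separated molecules, wherever nothing else is named. The calculation gives the step a 21.4 kcal/mol barrier at ωB97M-V/def2-TZVP//B3LYP-D3(BJ)/def2-SVP in the gas phase, in electronic energy, above the separated molecules.

Now go from one kind of energy to the next, starting from that bare electronic energy. With zero-point energy included, the step shows a 21.9 kcal/mol barrier at ωB97M-V/def2-TZVP//B3LYP-D3(BJ)/def2-SVP in the gas phase, in electronic energy with zero-point energy, above the separated molecules. Enthalpy comes next, as a 21.7 kcal/mol barrier at ωB97M-V/def2-TZVP//B3LYP-D3(BJ)/def2-SVP in the gas phase, in enthalpy, above the separated molecules. Free energy comes after that, with a 32.1 kcal/mol barrier at ωB97M-V/def2-TZVP//B3LYP-D3(BJ)/def2-SVP in the gas phase, in free energy (harmonic, 1 atm), above the separated molecules.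

The treatment of low modes after Grimme gives each vibration an entropy between that of a harmonic oscillator and that of a free rotor, closer to the rotor the softer the vibration, while zero-point energy and enthalpy stay harmonic. That treatment gives a 34.0 kcal/mol barrier at ωB97M-V/def2-TZVP//B3LYP-D3(BJ)/def2-SVP in the gas phase, in free energy (low modes after Grimme, 1 atm), above the separated molecules. The standard state remains. Changing it brings a 30.2 kcal/mol barrier at ωB97M-V/def2-TZVP//B3LYP-D3(BJ)/def2-SVP in the gas phase, in free energy (harmonic, 1 M), above the separated molecules. Beside it stands a 32.1 kcal/mol barrier at ωB97M-V/def2-TZVP//B3LYP-D3(BJ)/def2-SVP in the gas phase, in free energy (low modes after Grimme, 1 M), above the separated molecules.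

Now return to electronic energy, keep the structures, and change the level alone. On the geometries optimised at B3LYP-D3(BJ)/def2-SVP, the saddle point's and those of the minima on both sides, the barrier in electronic energy above the separated molecules in the gas phase comes to 15.2 kcal/mol at B3LYP-D3(BJ)/def2-SVP, 19.4 kcal/mol at B3LYP/6-31G(d), 19.0 kcal/mol at B3LYP-D3(BJ)/def2-TZVP and 21.4 kcal/mol at ωB97M-V/def2-TZVP. Read as a shift, in electronic energy in the gas phase, the change from B3LYP-D3(BJ)/def2-SVP to B3LYP/6-31G(d)//B3LYP-D3(BJ)/def2-SVP raises the barrier, counted from the separated molecules, by 4.2 kcal/mol. Read the same way, in electronic energy in the gas phase, the change from B3LYP-D3(BJ)/def2-SVP to B3LYP-D3(BJ)/def2-TZVP//B3LYP-D3(BJ)/def2-SVP raises the barrier, counted from the separated molecules, by 3.8 kcal/mol.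

Where does the step lead? The product `C=Cn1cc(-c2ccc(Cl)cc2)nn1` holds a five-membered ring of three nitrogen atoms and two carbon atoms. The path ends at a -68.4 kcal/mol reaction energy at B3LYP-D3(BJ)/def2-SVP in the gas phase, in electronic energy, between the minima at the two ends of the path. The step closes with a -69.8 kcal/mol reaction energy at ωB97M-V/def2-TZVP//B3LYP-D3(BJ)/def2-SVP in the gas phase, in electronic energy, between the minima at the two ends of the path.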